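`CC(=O)[C:6]1=[C:3](C)[O:7][C:2](=[O:1])[C:8]1=[O:5]>>CC(=O)[C:6]([C:3](C)=[O:7])=[C:8]=[O:5].[C-:2]#[O+:1]`

`C[C:3]1=[C:6](C(F)(F)F)[C:8](=[O:5])[C:2](=[O:1])[O:7]1>>C[C:3]([C:6](C(F)(F)F)=[C:8]=[O:5])=[O:7].[C-:2]#[O+:1]`

Read from left to right, both reactions drawn here are of one class: each is a loss of carbon monoxide from a furan-2,3-dione to an alpha-oxoketene.

The single change between the two structures stands on C6: the acetyl member carries an acetyl group there, the trifluoromethyl member a trifluoromethyl group. Each reactant is a five-membered ring of four carbon atoms and one oxygen atom, with a methyl group on one ring carbon and two neighbouring carbonyl groups. In both members the ring runs O7, C2, C8, C6, C3 and back to O7; C2 bears the carbonyl oxygen O1, C8 bears the carbonyl oxygen O5, C3 bears the methyl group, and C3 and C6 share the ring double bond. The same two bonds break in both reactions, O7-C2 and C2-C8, and the drawing shows no new bond between atoms that were unbonded. O7-C3 rises to a double bond, C6-C3 drops to a single bond, C8-C6 rises to a double bond, and C2-O1 rises to a triple bond. The changed group therefore sits on an atom that keeps its three bonded neighbours, next to C8, which loses its bond to C2. The products of each reaction are carbon monoxide, made of C2 and O1, and an open-chain alpha-oxoketene, in which C6 bears the changed group, the ketene carbon C8 and the carbonyl carbon C3.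

The barriers are given in electronic energy, all of them at B3LYP-D3(BJ)/def2-SVP; at 1.0 kcal/mol or less a gap counts as too close to call; the two barriers have the same kind of zero: the reactant at its lowest located minimum; no structure is optimised anew in the solvent model: the geometries are the gas-phase ones.

In the gas phase one finds a barrier of 29.8 kcal/mol for the acetyl member and of 28.3 kcal/mol for the trifluoromethyl member; between the two lies a gap of 1.5 kcal/mol, the trifluoromethyl member being the lower.

The acetyl member's barrier stands at 31.5 kcal/mol and the trifluoromethyl member's at 30.5 kcal/mol in a conductor-like polarizable continuum model of toluene: 1.0 kcal/mol apart, and so too close to call.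

The barriers move by +1.7 kcal/mol for the acetyl member and by +2.2 kcal/mol for the trifluoromethyl member between the gas phase and the conductor-like model of toluene; with its sign, as the trifluoromethyl member's barrier less the acetyl member's, the gap reads -1.5 kcal/mol and then -1.0 kcal/mol: a move of 0.5 kcal/mol.

Across 345 counted pairs of 238 reactions in this class, the sizes of the moves have these medians: 1.6 kcal/mol for a barrier, 0.2 kcal/mol for a gap; for eight of ten gaps the move is 0.5 kcal/mol or less; counted over the 196 pairs whose gap is called in the gas phase: the same order in the conductor-like model of toluene in 185, the other order in none, too close to call in 11; the count takes in this pair too.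

If a further pair of this class is in question, the gap in the gas phase stands for the gap in the conductor-like model of toluene, give or take 0.5 kcal/mol in eight cases of ten; a barrier by itself moves by 1.6 kcal/mol in the median, at least twice as far as a gap (0.2 kcal/mol); the 0.5 kcal/mol comes from the spread of the gaps' moves and says nothing of the error of the continuum model.

This pair's gap moves by 0.5 kcal/mol, within the allowance of 0.5 kcal/mol; the trifluoromethyl member has the lower barrier in the gas phase; in the conductor-like model of toluene the two are too close to call.

How often such an estimate holds was counted on some computed cases of the class; for further cases it may hold less often.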